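How high is the barrier when two molecules of `O=CO` join to give `O[CH:6]1[O:3][CH:4](O)[O:9]1`, and how much does that number depend on the level of theory?

The ring in which the bonds change, at the saddle point, holds four atoms: C6, O3, C4 and O9. Write the reaction out with its labels: `O[CH:6]=[O:3].O[CH:4]=[O:9]>>O[CH:6]1[O:3][CH:4](O)[O:9]1`. Each starting molecule brings one carbon-oxygen double bond, C6-O3 in one and C4-O9 in the other. C6-O9 forms, and O3-C4 forms; each is a new bond between the two molecules. C6-O3 drops to a single bond, and so does C4-O9. In the drawn product, C6 and C4 each still carry their hydroxyl group.

That leaves two open questions. What does it cost to reach this saddle point? And what number does each level of theory give for it?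

The saddle point and the minima on both sides were optimised at B3LYP-D3(BJ)/def2-SVP, and every other level is a single point on those geometries. Here barriers are counted from the separated molecules; unless something else is named they are given in electronic energy, in the gas phase, at B3LYP-D3(BJ)/def2-SVP. For this step the calculation gives a barrier of 44.4 kcal/mol in electronic energy above the separated molecules at B3LYP-D3(BJ)/def2-SVP in the gas phase.

Now take the level whose name carries no dispersion term, B3LYP/def2-SVP. This single point comes to a barrier of 46.9 kcal/mol in electronic energy above the separated molecules at B3LYP/def2-SVP//B3LYP-D3(BJ)/def2-SVP in the gas phase. At B3LYP-D3(BJ)/def2-SVP, in electronic energy, the D3(BJ) dispersion term lowers the barrier, counted from the separated molecules, by 2.5 kcal/mol.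

The remaining level has another functional and another basis set. Its single point comes to a barrier of 43.6 kcal/mol in electronic energy above the separated molecules at ωB97M-V/def2-TZVP//B3LYP-D3(BJ)/def2-SVP in the gas phase. In electronic energy in the gas phase, the change from B3LYP-D3(BJ)/def2-SVP to ωB97M-V/def2-TZVP//B3LYP-D3(BJ)/def2-SVP moves the barrier, counted from the separated molecules, by 0.8 kcal/mol, which counts as about the same.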